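How do I size up the barrier of this step in two kinds of calculation, and what do I allow for on a next step of its kind?

Begin with the groups as drawn: `[N:3](=[CH:5]/[CH2-:4])/[N+:7](=[CH2:1])[CH3:6]>>[N:3](=[CH:5]/[CH2:4][CH3:6])/[N:7]=[CH2:1]`.

A carbon-carbon bond forms and a carbon-nitrogen bond breaks: this step and the other members of its class, steps that start from one molecule, taken from a public data set and computed anew, share this pattern of bonds.

In the steps of one class the same bonds change and the same ones share an atom; the members have at most 10 non-hydrogen atoms.

C4 is a methylene end with the negative formal charge, and it hangs on C5, which bears one hydrogen and is doubly bonded to N3. N3 is singly bonded to N7, the atom with the positive formal charge. N7 carries two carbons besides: the methyl carbon C6 and the methylene carbon C1, to which it is doubly bonded. As drawn, C4 and N7 stand cis across the double bond between C5 and N3. The reactant is one neutral open chain, running C1, N7, N3, C5, C4, with C6 as its only branch, and its two formal charges lie on chain atoms three bonds apart. In the step, the methyl carbon C6 passes from N7 to C4: C6-N7 breaks and C4-C6 forms. In the product, C4 bears C6 as the end of an ethyl group, N7 bears only C1 and N3, and both formal charges are gone.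

Geometries from B3LYP-D3(BJ)/def2-SVP; on them electronic energies in the gas phase, barriers from the minimum at the reactant end of the path.

-0.9 kcal/mol: by so much this step's barrier moves from B3LYP/def2-SVP, 40.7 kcal/mol, to B3LYP-D3(BJ)/def2-SVP, 39.8 kcal/mol.

Among the 155 steps of its class computed alike the median move is +0.3 kcal/mol; between -0.3 kcal/mol and +0.8 kcal/mol lie eight of ten: this step lies under the lower end of that span.

In the median the class hardly moves, by +0.3 kcal/mol: what matters is the allowance; what carries over to a next step computed alike is the barrier at B3LYP/def2-SVP plus the class's median, with an allowance of 0.6 kcal/mol, as an estimate of the barrier at B3LYP-D3(BJ)/def2-SVP: the sum lay that near in eight of ten or more of the steps counted.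

This step itself: 40.7 kcal/mol at B3LYP/def2-SVP against 39.8 kcal/mol at B3LYP-D3(BJ)/def2-SVP, 0.9 kcal/mol apart; with the median added 41.0 kcal/mol, 1.2 kcal/mol apart: outside the allowance; here the barrier at B3LYP/def2-SVP taken as it is lies nearer than the sum.

This step is itself among the 155 steps counted.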